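`CC(C)/[CH:8]=[S+:6]/[O-:7].C1CC([CH:9]=[CH2:2])C1>>CC(C)[C@@H:8]1[S:6][O:7][C@@H:9](C2CCC2)[CH2:2]1`

`CC(C)/[CH:8]=[S+:6]/[O-:7].CNC(=O)[CH:9]=[CH2:2]>>CNC(=O)[C@@H:9]1[O:7][S:6][C@@H:8](C(C)C)[CH2:2]1`

The two reactions shown share their class: either one, taken from left to right as drawn, is a 1,3-dipolar cycloaddition of a sulfine (a thiocarbonyl oxide) to an alkene.

The cyclobutyl member and the methylcarbamoyl member share the same sulfine on the left-hand side: C8 carries an isopropyl group and a hydrogen and is doubly bonded to S6, with a formal positive charge on S6 and a formal negative charge on O7, the oxygen bound to sulfur. Beside it stands a monosubstituted alkene, whose double bond joins the terminal methylene carbon C2 to C9. The right-hand side of each reaction is a single molecule, a saturated ring of five atoms running C8, S6, O7, C9, C2 and carrying no formal charges. Two bonds form: C8-C2 and O7-C9. The double bonds C8-S6 and C2-C9 each drop to a single bond. The one group that is changed stands on C9. In the cyclobutyl member it is a cyclobutyl group, joined through one carbon of its four-membered ring; in the methylcarbamoyl member it is a methylcarbamoyl group, joined through its carbonyl carbon, with a methyl group on its nitrogen. On the left-hand side this group sits on an alkene carbon, and on the right-hand side on the ring carbon bonded to O7: in each case directly on an atom whose bonds change.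

Both reaction energies are defined alike: the difference between the separate, relaxed molecules of the two sides, with the left-hand side subtracted; a difference of 1.0 kcal/mol or less is too close to call; above that, the lower reaction energy is the more negative or less positive one; what is compared throughout is the electronic reaction energy in the gas phase; the same structures, those optimised at B3LYP-D3(BJ)/def2-SVP, are used at both levels.

For the reaction energy at M06-2X/def2-TZVP the calculation returns -38.6 kcal/mol for the cyclobutyl member and -40.1 kcal/mol for the methylcarbamoyl member: a difference of 1.5 kcal/mol, and the methylcarbamoyl member lies lower.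

The reaction energies at ωB97M-V/def2-TZVP are -37.9 kcal/mol (the cyclobutyl member) and -39.3 kcal/mol (the methylcarbamoyl member), so that the methylcarbamoyl member lies 1.4 kcal/mol lower.

Subtracting the cyclobutyl member's reaction energy from the methylcarbamoyl member's gives the energy of a formal exchange: the methylcarbamoyl member's reaction forwards, the cyclobutyl member's backwards.

The step from M06-2X/def2-TZVP to ωB97M-V/def2-TZVP changes the reaction energy of the cyclobutyl member by +0.7 kcal/mol and that of the methylcarbamoyl member by +0.8 kcal/mol; the difference was -1.5 kcal/mol and becomes -1.4 kcal/mol: a change of 0.1 kcal/mol.

In this class, where 480 pairs of 376 reactions are counted, the median shift of a reaction energy is 0.6 kcal/mol in size, the median change of a difference 0.3 kcal/mol; eight in ten differences change by 0.7 kcal/mol or less; 354 pairs can be ranked at M06-2X/def2-TZVP, and at ωB97M-V/def2-TZVP the ranking is unchanged in 334, reversed in none and lost, as too close, in 20; this pair is part of that count.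

If the pair is a new one of this class, take the difference at ωB97M-V/def2-TZVP to be its value at M06-2X/def2-TZVP: within 0.7 kcal/mol of that value eight times out of ten; the ranking is kept in 334 of 354 ranked pairs; the 0.3 kcal/mol of a difference compares with 0.6 kcal/mol for a reaction energy on its own: at least double; the 0.7 kcal/mol reflects how the differences scatter, not how accurate either level is.

In this pair the difference changes by 0.1 kcal/mol, within the rule's 0.7 kcal/mol; at M06-2X/def2-TZVP as at ωB97M-V/def2-TZVP, the lower reaction energy belongs to the methylcarbamoyl member.

How often such an estimate holds was counted on some computed cases of the class; for further cases it may hold less often.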